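In `C[C:1]([O:3][CH2:9][C:6](C(F)F)=[CH2:4])=[S:2]>>C[C:1](=[O:3])[S:2][CH2:4][C:6](C(F)F)=[CH2:9]`, you have to make S2-C4 and break O3-C9. What else changes in the drawing? C1-O3 rises to a double bond and S2-C1 drops to a single bond. In the carbon chain, C9-C6 rises to a double bond and C6-C4 drops to a single bond. The difluoromethyl group stays on C6 and the methyl group stays on C1. As drawn, from left to right, this step is a [3,3] rearrangement of an O-allylic thiono compound to the S-allylic thiolo compound, drawn as one step.

At the saddle point the reacting atoms form a ring of six atoms, in a chair. That saddle point and the minima on both sides were optimised once, at B3LYP-D3(BJ)/def2-SVP. Every other level you meet today is a single point on those geometries. So what do you ask? How high is the barrier at the geometry's own level? What does each other level give, and how far is its barrier from that first value?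

Here the level is B3LYP-D3(BJ)/def2-SVP in the gas phase, energies are told in electronic energy and a barrier is measured from the reactant at its lowest located minimum, save where something else is named. For your starting value, the calculation gives a barrier that comes to 28.9 kcal/mol in electronic energy above the reactant at its lowest located minimum at B3LYP-D3(BJ)/def2-SVP in the gas phase. For the step as a whole you have a reaction energy that comes to -12.4 kcal/mol in electronic energy between the reactant and the product, each at its lowest located minimum at B3LYP-D3(BJ)/def2-SVP in the gas phase.

Which level comes next? Take B3LYP/6-31G(d), whose name opens the same way. Here you find a barrier that comes to 29.2 kcal/mol in electronic energy above the reactant at its lowest located minimum at B3LYP/6-31G(d)//B3LYP-D3(BJ)/def2-SVP in the gas phase. The two ends of the step are separated by a reaction energy that comes to -11.8 kcal/mol in electronic energy between the reactant and the product, each at its lowest located minimum at B3LYP/6-31G(d)//B3LYP-D3(BJ)/def2-SVP in the gas phase. From B3LYP-D3(BJ)/def2-SVP to B3LYP/6-31G(d)//B3LYP-D3(BJ)/def2-SVP the barrier, counted from the reactant at its lowest located minimum, moves by 0.3 kcal/mol: the two values count as about the same; both barriers are in electronic energy in the gas phase.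

Now turn to a name with the same ending as your first one: PBE0-D3(BJ)/def2-SVP. What barrier do you get? You get a barrier that comes to 31.7 kcal/mol in electronic energy above the reactant at its lowest located minimum at PBE0-D3(BJ)/def2-SVP//B3LYP-D3(BJ)/def2-SVP in the gas phase. For the two ends, you have a reaction energy that comes to -12.6 kcal/mol in electronic energy between the reactant and the product, each at its lowest located minimum at PBE0-D3(BJ)/def2-SVP//B3LYP-D3(BJ)/def2-SVP in the gas phase. From B3LYP-D3(BJ)/def2-SVP to PBE0-D3(BJ)/def2-SVP//B3LYP-D3(BJ)/def2-SVP the barrier, counted from the reactant at its lowest located minimum, rises by 2.8 kcal/mol; both barriers are in electronic energy in the gas phase.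

The next name with that ending is ωB97X-D/def2-SVP. On those geometries the saddle point stands at a barrier that comes to 35.1 kcal/mol in electronic energy above the reactant at its lowest located minimum at ωB97X-D/def2-SVP//B3LYP-D3(BJ)/def2-SVP in the gas phase. The step itself comes out with a reaction energy that comes to -11.8 kcal/mol in electronic energy between the reactant and the product, each at its lowest located minimum at ωB97X-D/def2-SVP//B3LYP-D3(BJ)/def2-SVP in the gas phase. From B3LYP-D3(BJ)/def2-SVP to ωB97X-D/def2-SVP//B3LYP-D3(BJ)/def2-SVP the barrier, counted from the reactant at its lowest located minimum, rises by 6.2 kcal/mol; both barriers are in electronic energy in the gas phase.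

One level remains on your list, M06-2X/6-311+G(d,p), and it has a basis set of its own. What does it give? Your answer is a barrier that comes to 33.6 kcal/mol in electronic energy above the reactant at its lowest located minimum at M06-2X/6-311+G(d,p)//B3LYP-D3(BJ)/def2-SVP in the gas phase. Across the step you find a reaction energy that comes to -12.5 kcal/mol in electronic energy between the reactant and the product, each at its lowest located minimum at M06-2X/6-311+G(d,p)//B3LYP-D3(BJ)/def2-SVP in the gas phase. From B3LYP-D3(BJ)/def2-SVP to M06-2X/6-311+G(d,p)//B3LYP-D3(BJ)/def2-SVP the barrier, counted from the reactant at its lowest located minimum, rises by 4.7 kcal/mol; both barriers are in electronic energy in the gas phase.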